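`O=[C:5]1[CH2:2][C@@H:6](C2CC2)[O:4]1`

Which bonds have to be made and broken at C2, C5, C6 and O4 in the step `O=[C:5]1[CH2:2][C@@H:6](C2CC2)[O:4]1>>O=[C:5]=[CH2:2].C1CC1[CH:6]=[O:4]`? The step drawn here, read from left to right, is a [2+2] cycloreversion of a beta-lactone to a ketene and a carbonyl compound. The answer starts at the ring: C2-C6 breaks and O4-C5 breaks, two bonds lost from the reactant. C2-C5 rises to a double bond, and C6-O4 rises to a double bond. Each atom pair bonded on the product side is bonded in the reactant as well, and no bond joins a new pair. The reactant `O=[C:5]1[CH2:2][C@@H:6](C2CC2)[O:4]1` is a four-membered ring of three carbons and one oxygen. The product side holds two molecules: the ketene `[CH2:2]=[C:5]=O`, whose two carbons are C2 and C5, and cyclopropanecarbaldehyde `[O:4]=[CH:6]C1CC1`, whose aldehyde carbon is C6 and whose carbonyl oxygen is O4. In the reactant, C5 is the carbonyl carbon of the lactone and C2 is a methylene carbon. C6 carries the cyclopropyl group and one hydrogen, and it is the one stereocentre as drawn; in the aldehyde, C6 is a trigonal carbon with no stereo mark. Both reaction energies are differences between the separate, relaxed molecules of the two sides, product side less reactant side; in this class one molecule becomes two; the geometries, the harmonic frequencies and the energies all come from one level, B3LYP-D3(BJ)/def2-SVP in the gas phase. This step has an electronic reaction energy of 28.4 kcal/mol; with zero-point energy it stands at 22.9 kcal/mol: a correction of -5.5 kcal/mol. Zero-point energy is what vibrations hold even at absolute zero; two molecules made from one have fewer vibrations together than the one had. Across all classes, over 8,144 computed steps in which one molecule becomes two (none larger than 24 non-hydrogen atoms), the middle one of the corrections is -3.8 kcal/mol; four in five stay between -5.0 kcal/mol and -2.4 kcal/mol; where no class is known, take 3.8 kcal/mol off the electronic reaction energy and keep a margin of 1.4 kcal/mol. Set apart as this class, 167 counted steps show a median correction of -5.1 kcal/mol, with -5.8 kcal/mol to -4.6 kcal/mol for four in five; this step lies inside that range. For a further step of the class: take 5.1 kcal/mol off its electronic reaction energy to obtain the one with zero-point energy; margin 0.7 kcal/mol (how far that range reaches from its median); it is the correction's spread that the margin measures: how accurate the reaction energy is at this level is another matter. For this step the coarser estimate is 24.6 kcal/mol, the computed value 22.9 kcal/mol: 1.7 kcal/mol away, outside the coarser rule's margin of 1.4 kcal/mol. By the class's median, 28.4 kcal/mol less 5.1 kcal/mol, the estimate for this step is 23.3 kcal/mol: a gap of 0.4 kcal/mol to the computed 22.9 kcal/mol, inside the class's margin of 0.7 kcal/mol; the nearer estimate is the class's.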